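On sight of `N#CC[N:1]=[N+:6]=[N-:4].COc1cccc(C[C:7]#[CH:9])c1>>COc1cccc(C[c:7]2[n:4][n:6][n:1](CC#N)[cH:9]2)c1` the forecaster judged that the substituents should matter only moderately. The step drawn here, read from left to right, is a 1,3-dipolar cycloaddition of an azide to an alkyne. Partner A is `N#CC[N:1]=[N+:6]=[N-:4]`, which bears N1, N4 and N6, and partner B is `[CH:9]#[C:7]Cc1cccc(OC)c1`, which bears C7 and C9.

The structures can be read directly. Partner A carries a chain of three nitrogens, with N6 between N1 and N4, and a methylene links N1 to the cyano group. Partner B carries a triple bond between C7 and C9. C9 is the terminal carbon, and a methylene links C7 to the methoxyphenyl ring. As drawn, N1-C9 forms and N4-C7 forms. The product has a five-membered ring of three nitrogens and two carbons.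

The forecaster reasoned that the cyano group would withdraw electron density only inductively. It expected the methoxyphenylmethyl group to be a weak donor. The forecaster reasoned that neither group would conjugate with the reacting pi systems, so the electronic bias should be small. It reasoned that the alkyne would be unactivated and that bending the linear azide and the linear alkyne would have to be paid for. The forecaster judged that these costs would fix the barrier. For the geometry, the forecaster mistook N4 for the more nucleophilic end of the azide, which is in fact the substituted nitrogen N1, and reasoned that C7 would better accept the approach of N4. It expected N4-C7 to be a little shorter than N1-C9. It reasoned that the alkyne and the azide would have bent only partway, so the transition state should be central.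

Turning to the calculation, the saddle point on the path carries a single imaginary frequency of 393i cm-1. Along the path the bonds change in one stage. On the side of the substituted nitrogen, the optimised structure has an N1-C9 distance of 2.22 Å at the transition state. The forecast of 2.26 Å for N1-C9 was 0.04 Å too long, which counts as a hit. The opposite end of the azide comes with an N4-C7 distance of 2.19 Å. The forecast of 2.19 Å for N4-C7 was exactly right, which counts as a hit. The ring bonds of the product stand at an N1-C9 distance of 1.36 Å at the product end of the path and an N4-C7 distance of 1.37 Å.

How far have these bonds come? By bond order is meant the Wiberg bond order in the IAO basis, by charge the IAO charge, at B3LYP-D3(BJ)/def2-SVP. The two new contacts carry a bond order of 0.26 for N1-C9 at the transition state and a bond order of 0.29 for N4-C7. Within the azide and the alkyne, the computed structure has a bond order of 2.14 for N6-N4 and a bond order of 2.54 for C9-C7. N1-C9 has covered 21% of the way to its product bond order, and N4-C7 has covered 22% of the way to its product bond order. N4-C7 and N1-C9 are about equally far along at the transition state, with a synchronicity of 0.99 at the transition state. The two forming bonds have made 21% of their change in bond order on average at the transition state. The blind forecast that the transition state would be central does not hold: this is an early transition state.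

The frontier orbitals of the two partners offer two pairings, and the gap from the HOMO of partner A to the LUMO of partner B at B3LYP-D3(BJ)/def2-SVP, 7.7 eV, is larger than the gap from the HOMO of partner B to the LUMO of partner A at B3LYP-D3(BJ)/def2-SVP, 4.5 eV. Between the partners themselves, partner B has given up 0.05 e of charge at the transition state, and partner A has taken up 0.05 e of charge at the transition state.

Now the energy. What follows is electronic energy with zero-point energy at PBE0-D3(BJ)/def2-TZVP on geometries from B3LYP-D3(BJ)/def2-SVP in the gas phase, with each barrier counted from the complex of the two partners, wherever nothing else is named. Reshaping the two partners has its price: the electronic distortion energy of partner B at B3LYP-D3(BJ)/def2-SVP in the gas phase, 7.9 kcal/mol, is smaller than that of partner A, 18.4 kcal/mol. The step as a whole comes to a -70.7 kcal/mol reaction energy between the minima at the two ends of the path, in electronic energy with zero-point energy at PBE0-D3(BJ)/def2-TZVP//B3LYP-D3(BJ)/def2-SVP in the gas phase. For the height of the climb itself, keeping the structures of the saddle point and of the minima on both sides as B3LYP-D3(BJ)/def2-SVP gave them, the barrier in electronic energy with zero-point energy above the complex of the two partners in the gas phase is 18.5 kcal/mol at B3LYP-D3(BJ)/def2-SVP, 20.2 kcal/mol at B3LYP-D3(BJ)/def2-TZVP, 22.6 kcal/mol at M06-2X/6-311+G(d,p), 24.6 kcal/mol at M06-2X/def2-TZVP and 19.8 kcal/mol at PBE0-D3(BJ)/def2-TZVP. The blind forecast of 25.0 kcal/mol for the barrier in electronic energy with zero-point energy above the complex of the two partners at PBE0-D3(BJ)/def2-TZVP//B3LYP-D3(BJ)/def2-SVP in the gas phase was 5.2 kcal/mol too high. For steps much like this one the more reliable ωB97M-V/def2-TZVP puts the reaction energy about 3 kcal/mol higher than PBE0-D3(BJ)/def2-TZVP does, which would make it about -68 kcal/mol with zero-point energy for this step.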